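`COc1ccc([C:2]#[N+:5][N-:9][C:7](OC)=[O:6])cc1`

One group changes and nothing else: the group on C2. In `COC(=O)[N-][N+]#Cc1ccc(OC)cc1` that group is 4-methoxyphenyl, and in `COC(=O)[N-][N+]#Cc1c(F)c(F)c(F)c(F)c1F` it is pentafluorophenyl. Every other atom stays as it is. Where does the change sit relative to the reacting atoms? Draw the 4-methoxyphenyl case as a reaction: `COc1ccc([C:2]#[N+:5][N-:9][C:7](OC)=[O:6])cc1>>COc1ccc(-[c:2]2[o:6][c:7](OC)[n:9][n:5]2)cc1`. The same labels serve for the pentafluorophenyl member. Read them and you see C2 at one end of a triple bond to N5, with the formal positive charge on N5 and the formal negative charge on N9. O6 is the carbonyl oxygen on C7. The new bond is C2-O6, and the product `COc1ccc(-[c:2]2[n:5][n:9][c:7](OC)[o:6]2)cc1` carries a five-membered ring. Follow the drawing round that ring: C7-O6 drops to a single bond, N9-C7 rises to a double bond, and C2-N5, triple in the reactant, is double in the product. The varied group, you notice, stands directly on an atom that gains a bond.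

What, then, are your questions? What does the swap do to the barrier? How long is the new bond at each transition state? What charge sits on the two atoms that meet? Where does each step end?

Take the energies now. Energies are given in electronic energy at ωB97M-V/def2-TZVP//B3LYP-D3(BJ)/def2-SVP in the gas phase and a barrier is counted from the minimum at the reactant end of the path, unless something else is named. In the calculation, going from the pentafluorophenyl member to the 4-methoxyphenyl member lowers the barrier in electronic energy above the minimum at the reactant end of the path at ωB97M-V/def2-TZVP//B3LYP-D3(BJ)/def2-SVP in the gas phase by 1.4 kcal/mol, from 8.3 kcal/mol to 6.9 kcal/mol.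

Now look at each member's transition state. For this part of the story, the bond orders are of Wiberg's kind, in the IAO basis and the charges are IAO charges, at B3LYP-D3(BJ)/def2-SVP. Where on the path do the two saddle points sit? The transition state is early in both members. Take the forming bond, C2-O6. In the optimised structures, C2-O6 at the transition state of the pentafluorophenyl member, 2.15 Å, is shorter than that bond at the transition state of the 4-methoxyphenyl member, 2.23 Å. And the atoms at its two ends? At C2, the carbon that bears the varied group, the calculation finds that the charge on C2 at the transition state of the 4-methoxyphenyl member, 0.20 e, is more positive than that at the transition state of the pentafluorophenyl member, 0.16 e. Turn to O6, and the charge on O6 at the transition state of the pentafluorophenyl member, -0.48 e, and that at the transition state of the 4-methoxyphenyl member, -0.48 e, are about the same.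

Where does the step end? For the two products, the reaction energy in electronic energy between the minima at the two ends of the path at ωB97M-V/def2-TZVP//B3LYP-D3(BJ)/def2-SVP in the gas phase for the pentafluorophenyl member, -26.9 kcal/mol, is higher than that for the 4-methoxyphenyl member, -32.4 kcal/mol.

You now have the barriers and the transition states side by side. Does the barrier go along with the C2-O6 distance at the transition state?

In this pair the lower barrier in electronic energy above the minimum at the reactant end of the path at ωB97M-V/def2-TZVP//B3LYP-D3(BJ)/def2-SVP in the gas phase goes with the longer C2-O6 distance at the transition state.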